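`C[C:5]1=[C:1](Oc2ccccc2)[C@H:4]2CC[C@@H:7]1[C:2]2=[O:8]`

On seeing the structures, the forecaster pictured the carbonyl carbon C2 as a one-carbon bridge between C4 and C7. The step as drawn is `C[C:5]1=[C:1](Oc2ccccc2)[C@H:4]2CC[C@@H:7]1[C:2]2=[O:8]>>C[C:5]1=[CH:7]CC[CH:4]=[C:1]1Oc1ccccc1.[C-:2]#[O+:8]`. As drawn, from left to right, this step is a cheletropic loss of carbon monoxide from a cyclic ketone to a diene.

What can be read from the drawing alone? C1 bears the phenoxy group, C5 bears the methyl group, and the drawn double bond of the reactant joins C1 to C5. C4 and C7 are the two carbons bonded to C2, and a chain of two methylene groups links them on the other side. C4-C2 and C7-C2 break, and C2 leaves with its oxygen O8 as carbon monoxide. In the products C4-C1 and C5-C7 rise to double bonds, C2-O8 rises to a triple bond, and C1-C5 drops to a single bond.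

What might be foretold from that much? The forecaster reasoned that the release of a very stable small molecule and the gain of a conjugated diene would give the step a large driving force. It concluded that the transition state should lie early, with both breaking bonds moderately stretched. The forecaster argued that C4 stands next to the carbon carrying the phenoxy group, and that positive character at C4 would be well tolerated, an inference that is probably mistaken, since resonance donation from that group would stabilise positive charge at C7 rather than at C4. It expected C4-C2 to be the longer of the two bonds at the transition state, with C7-C2 the shorter. The forecaster judged that the orbital arrangement would be favourable to the flow of electrons into the new pi system. The phenoxy and methyl groups should help slightly as well, and the barrier should be eased accordingly.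

That leaves several things to check, and the existence of a single saddle point comes before any of them. Is there one barrier to cross between the two sides, or a stop on the way? The path runs in one stage, across a transition state with a single imaginary frequency of 483i cm-1. Now the energies: the level is ωB97M-V/def2-TZVP//B3LYP-D3(BJ)/def2-SVP in the gas phase and the energies are given in electronic energy, unless something else is named; a barrier is counted from the reactant at its lowest located minimum. The step comes with a reaction energy in electronic energy between the separate, relaxed molecules of the two sides at ωB97M-V/def2-TZVP//B3LYP-D3(BJ)/def2-SVP in the gas phase that comes to 6.8 kcal/mol. In electronic energy at this level, the step falls short of the large driving force that the forecaster expected.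

How high is the pass itself, and how much does that answer depend on the functional? The barrier in electronic energy above the reactant at its lowest located minimum in the gas phase, always with the saddle point and the minima on both sides as optimised at B3LYP-D3(BJ)/def2-SVP, comes to 33.8 kcal/mol at B3LYP-D3(BJ)/def2-SVP, 34.5 kcal/mol at M06-2X/6-311+G(d,p), 35.7 kcal/mol at M06-2X/6-31G(d), 39.4 kcal/mol at ωB97X-D/def2-TZVP and 37.2 kcal/mol at ωB97M-V/def2-TZVP. The blind forecast of 18.0 kcal/mol for the barrier in electronic energy above the reactant at its lowest located minimum at ωB97M-V/def2-TZVP//B3LYP-D3(BJ)/def2-SVP in the gas phase was 19.2 kcal/mol too low.

Does the number stay put when the surroundings change? Going from the gas phase to the SMD (solvation model based on density) continuum model of toluene at B3LYP-D3(BJ)/def2-SVP, in electronic energy, raises the barrier, counted from the reactant at its lowest located minimum, by 2.0 kcal/mol. Going from the gas phase to the SMD (solvation model based on density) continuum model of acetonitrile at B3LYP-D3(BJ)/def2-SVP, in electronic energy, raises the barrier, counted from the reactant at its lowest located minimum, by 2.8 kcal/mol.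

Next come the distances, one bond at a time, since a barrier alone says nothing about the geometry of the pass. The reactant has a C4-C2 distance of 1.55 Å at the reactant end of the path, and the saddle point has a C4-C2 distance of 2.11 Å at the transition state. The forecast of 2.10 Å for C4-C2 was 0.01 Å too short, which counts as a hit.

What of the bond on the other side of C2? The reactant has a C7-C2 distance of 1.55 Å at the reactant end of the path, and the saddle point has a C7-C2 distance of 2.07 Å at the transition state. The forecast of 2.00 Å for C7-C2 was 0.07 Å too short, which counts as a hit.

Do the two bonds share the motion across the saddle? Of the stretching of the two breaking bonds in the imaginary mode, C7-C2 makes up 57%.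

Distances alone leave open how far the bonding has changed, and that needs another measure. Charges are IAO charges and bond orders are Wiberg bond orders in the IAO basis, at B3LYP-D3(BJ)/def2-SVP. At the saddle point the two breaking bonds carry a bond order of 0.40 for C4-C2 at the transition state and a bond order of 0.41 for C7-C2. The ring bonds show a bond order of 1.34 for C4-C1, a bond order of 1.35 for C5-C7 and a bond order of 1.32 for C1-C5. The departing carbonyl unit has a bond order of 2.21 for C2-O8. Its carbon goes from a charge of 0.40 e on C2 at the reactant end of the path to a charge of 0.18 e on C2 at the transition state.

How evenly has the change gone on at the two ends of the bridge? The transition state has a synchronicity of 0.98 at the transition state, and C4-C2 and C7-C2 are about equally far along at the transition state. On average the two breaking bonds stand at 56% of their change in bond order at the transition state.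

What remains is the place of the saddle point on the path. The blind forecast that the transition state would be early does not hold: the transition state is central.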